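I start at the reactant end of the path, with both molecules whole. Here is the reaction as drawn, and I read it from the left: `C/[N+:8]([CH2-:5])=[CH:4]\[C:1](C)=O.FC(F)(F)OC[C:6]#[CH:3]>>C[N:8]1[CH2:5][CH:3]=[C:6](COC(F)(F)F)[C@@H:4]1[C:1](C)=O`

I take the left molecule. N8 carries a methyl group and a formal positive charge. C5 is a methylene end on N8, with a formal negative charge. C4 stands on N8 as well, and it holds one hydrogen and the carbonyl carbon C1. C1 bears a methyl group and the carbonyl oxygen. That gives me a chain of three atoms: C5, N8, C4. C5 and C4 are its two ends.

Now the right molecule. C3 is the terminal carbon of the alkyne and keeps its hydrogen. C6 is the inner alkyne carbon. It carries a methylene group, and that group leads through an oxygen to the trifluoromethyl group.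

As drawn, from left to right, this step is a 1,3-dipolar cycloaddition of an azomethine ylide to an alkyne.

I match the ends. Two bonds form: C4-C6 and C5-C3. Each alkyne carbon takes one new partner. C6-C3 is a triple bond on the left of the arrow and a double bond on the right, and N8-C4 goes from a double bond to a single bond. The carbonyl group stays on C4, the methyl group stays on N8, and the side chain with the trifluoromethyl group stays on C6. The drawn product holds a five-membered ring with one nitrogen. I commit to that reading of the structures.

What is open now is the energy and the position of the transition state. I fix my terms. Unless the sentence names something else, read every energy as electronic energy at B3LYP-D3(BJ)/def2-SVP in the gas phase and every barrier as measured from the complex of the two partners. By bond order is meant the Wiberg bond order in the IAO basis, by charge the IAO charge.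

I go to the path and watch two pairs of atoms, C4 with C6 and C5 with C3. In the calculation, 1% of the way along the stretch of the path in which the bonds change, the electronic energy at B3LYP-D3(BJ)/def2-SVP in the gas phase lies 5.0 kcal/mol above the complex of the two partners; C4-C6 measures 2.88 Å (bond order 0.04), C5-C3 measures 2.78 Å (0.06).

Where does the transition state lie? The transition state lies at 32% of the stretch of the path in which the bonds change.

How far have the two forming bonds come there? The two forming bonds have made 22% of their change in bond order at the transition state, on average: by that measure (under 40% early, over 60% late) it is early; where it lies on the way, in per cent of the stretch, is another measure.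

How high is the barrier? The calculation finds a barrier that comes to 8.6 kcal/mol in electronic energy above the complex of the two partners at B3LYP-D3(BJ)/def2-SVP in the gas phase. Beside it stands a barrier that comes to 9.2 kcal/mol in electronic energy above the complex of the two partners at ωB97M-V/def2-TZVP//B3LYP-D3(BJ)/def2-SVP in the gas phase.

Along the path the bonds change in one stage.

I move on along the path and return to C4-C6 and C5-C3. On the computed path, 98% of the way along the stretch of the path in which the bonds change, the electronic energy at B3LYP-D3(BJ)/def2-SVP in the gas phase lies 40.6 kcal/mol below the complex of the two partners; C4-C6 measures 1.64 Å (bond order 0.90), C5-C3 measures 1.54 Å (0.99).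

From the point at 98% of that stretch the energy has 19.7 kcal/mol yet to fall to the minimum at the product end of the path. The step has a reaction energy of -60.3 kcal/mol in electronic energy between the minima at the two ends of the path at B3LYP-D3(BJ)/def2-SVP in the gas phase.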